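I start with what is drawn. The reactant is `CC(C)(C)[C@H:7]([CH:2]=[CH2:1])[O:9][C:8]#[N:6]`. C7 carries a tert-butyl group, a hydrogen, the vinyl group made of C2 and C1, and the oxygen O9. O9 is bonded to C8, and C8 is triply bonded to N6. C1 is a terminal methylene end. The product is `CC(C)(C)/[CH:7]=[CH:2]/[CH2:1][N:6]=[C:8]=[O:9]`. There the nitrogen sits on C1, the double bond lies between C7 and C2, and the tert-butyl group stands on that alkene.

I list the changes. N6-C1 forms. O9-C7 breaks. C7-C2 rises to a double bond. C2-C1 drops to a single bond. In the drawing C8-O9 goes from single to double. N6-C8 goes from triple to double. The atoms O9, C7, C2, C1, N6 and C8 close a ring of six atoms at the transition state.

What would one expect from the structures alone? The forecaster pictured a single cyclic shift of bonds, so the path should run in one stage with no intermediate. The forecaster judged the product to be much more stable than the reactant, and it reasoned that the transition state should therefore come early. The forecaster thought that the tert-butyl group lets C7 tolerate some positive character. It reasoned that O9 should depart readily by passing its electrons toward the triple bond. The oxygen-carbon bond was therefore expected to stretch before the nitrogen closes in on the methylene end. The forecaster assumed that compounds of this kind rearrange easily, and it guessed its barrier from that.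

Now I walk the path. I fix the conventions before anything else: charges are IAO charges and bond orders are Wiberg bond orders in the IAO basis. For the energies, what follows is electronic energy at B3LYP-D3(BJ)/def2-SVP in the gas phase wherever nothing else is named, with each barrier counted from the minimum at the reactant end of the path.

I look at the start of the stretch, at the gap between nitrogen and the methylene end and at the oxygen's hold on C7. 3% into the stretch of the path in which the bonds change, the electronic energy at B3LYP-D3(BJ)/def2-SVP in the gas phase stands at 6.0 kcal/mol above the minimum at the reactant end of the path; N6-C1 is 2.84 Å long (bond order 0.02), O9-C7 is 1.59 Å long (0.73).

Where is the top? I find a 12.9 kcal/mol barrier in electronic energy above the minimum at the reactant end of the path at B3LYP-D3(BJ)/def2-SVP in the gas phase. Single points on the same geometries give a 17.6 kcal/mol barrier in electronic energy above the minimum at the reactant end of the path at ωB97M-V/def2-TZVP//B3LYP-D3(BJ)/def2-SVP in the gas phase. On the height, the blind forecast of 21.0 kcal/mol for the barrier in electronic energy above the minimum at the reactant end of the path at B3LYP-D3(BJ)/def2-SVP in the gas phase was 8.1 kcal/mol too high.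

As for the place of the saddle point, the transition state lies at 34% of the stretch of the path in which the bonds change. The blind forecast that the transition state would be early holds: judged by how far the bond changes have come, the transition state is early.

Next I ask which of the two sigma bonds is where. O9-C7 is half changed at 27% of the stretch of the path in which the bonds change. N6-C1 is half changed at 65% of that stretch. Turning to the sequence: the blind forecast that O9-C7 would change before N6-C1 along the path holds: along the path N6-C1 lags behind O9-C7.

I move on toward the product end and look at the same two bonds again. 76% into the stretch of the path in which the bonds change, the electronic energy at B3LYP-D3(BJ)/def2-SVP in the gas phase stands at 1.2 kcal/mol below the minimum at the reactant end of the path; N6-C1 is 1.80 Å long (bond order 0.66), O9-C7 is 2.48 Å long (0.05).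

One question is left, the number of stages. The blind forecast that the path would run in one stage holds: the path has a single stage.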